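`C=CC(=C)/[C-:5]=[O+:6]/[C:3](=O)O`

Bonds to make and break. C3-C5 forms. C3-O6 breaks. I take these two from the labelled reaction, `C=CC(=C)/[C-:5]=[O+:6]/[C:3](=O)O>>C=CC(=C)[C:5](=[O:6])[C:3](=O)O`.

I read the reactant, `C=CC(=C)/[C-:5]=[O+:6]/[C:3](=O)O`. C5 carries the formal negative charge and O6 the formal positive one. C5 and O6 are joined by a double bond as drawn. O6 holds C3, the carbon of the carboxylic acid group. On its other side C5 holds the carbon chain with its two terminal methylene ends.

Now the product, `C=CC(=C)[C:5](=[O:6])[C:3](=O)O`. Both formal charges are gone. C3 sits on C5. O6 is bonded to C5 alone, as a ketone oxygen. The acid group has moved from oxygen to the neighbouring carbon.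

What does the saddle point look like? C3 leaves O6 and arrives at C5, and C5 and O6 are bonded to each other. Three reacting atoms, then, and at the saddle point they form a three-membered ring.

I need energies now, and a convention for them. I fix it once: what follows is electronic energy at B3LYP-D3(BJ)/def2-SVP in the gas phase wherever nothing else is named, with each barrier counted from the minimum at the reactant end of the path. The saddle point and the minima on both sides were optimised there. All other levels are single points on those geometries.

How high is the climb out of the reactant minimum? The calculation gives a 13.9 kcal/mol barrier in electronic energy above the minimum at the reactant end of the path at B3LYP-D3(BJ)/def2-SVP in the gas phase. And how much energy is released on the way to the keto acid? The calculation gives a reaction energy of -56.9 kcal/mol in electronic energy between the minima at the two ends of the path at B3LYP-D3(BJ)/def2-SVP in the gas phase.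

Now the question I care about. How much does the barrier move when the level changes? I go through the levels one at a time.

I begin by leaving out the dispersion correction. The calculation gives a 13.7 kcal/mol barrier in electronic energy above the minimum at the reactant end of the path at B3LYP/def2-SVP//B3LYP-D3(BJ)/def2-SVP in the gas phase. Against the starting value, in electronic energy in the gas phase, the change from B3LYP-D3(BJ)/def2-SVP to B3LYP/def2-SVP//B3LYP-D3(BJ)/def2-SVP moves the barrier, counted from the minimum at the reactant end of the path, by 0.2 kcal/mol, which counts as about the same. The energy of reaction comes out as a reaction energy of -55.5 kcal/mol in electronic energy between the minima at the two ends of the path at B3LYP/def2-SVP//B3LYP-D3(BJ)/def2-SVP in the gas phase.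

Next level. The calculation gives a 14.5 kcal/mol barrier in electronic energy above the minimum at the reactant end of the path at M06-2X/def2-TZVP//B3LYP-D3(BJ)/def2-SVP in the gas phase. Here in electronic energy in the gas phase, the change from B3LYP-D3(BJ)/def2-SVP to M06-2X/def2-TZVP//B3LYP-D3(BJ)/def2-SVP moves the barrier, counted from the minimum at the reactant end of the path, by 0.6 kcal/mol, which counts as about the same. Between the two end minima it gives a reaction energy of -53.3 kcal/mol in electronic energy between the minima at the two ends of the path at M06-2X/def2-TZVP//B3LYP-D3(BJ)/def2-SVP in the gas phase.

One level remains. The calculation gives a 14.8 kcal/mol barrier in electronic energy above the minimum at the reactant end of the path at ωB97M-V/def2-TZVP//B3LYP-D3(BJ)/def2-SVP in the gas phase. Between the end minima it gives a reaction energy of -53.0 kcal/mol in electronic energy between the minima at the two ends of the path at ωB97M-V/def2-TZVP//B3LYP-D3(BJ)/def2-SVP in the gas phase. As for the barrier, in electronic energy in the gas phase, the change from B3LYP-D3(BJ)/def2-SVP to ωB97M-V/def2-TZVP//B3LYP-D3(BJ)/def2-SVP moves the barrier, counted from the minimum at the reactant end of the path, by 0.9 kcal/mol, which counts as about the same.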